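Notes on this one, for later. The forecaster could see the two structures, the bonds that change, the level and the medium. It saw no energy, no length and no bond order from the calculation.

The step as drawn: `C[CH:8]=[N+:7]=[N-:6].Fc1ccccc1C[C:1]#[CH:3]>>C[C@H:8]1[N:7]=[N:6][CH:3]=[C:1]1Cc1ccccc1F`.

The step drawn here, read from left to right, is a 1,3-dipolar cycloaddition of a diazo compound to an alkyne.

Partner A is `C[CH:8]=[N+:7]=[N-:6]`, which bears N6, N7 and C8, and partner B is `[CH:3]#[C:1]Cc1ccccc1F`, which bears C1 and C3.

Reading the drawing: C8 carries a methyl group and one hydrogen, and N7 is bonded to both C8 and N6. C1 is the internal alkyne carbon and bears the methylene group that leads to the fluorinated ring. C3 is the terminal alkyne carbon with its hydrogen. The fluorine stands ortho to that methylene group. Two bonds form, C8-C1 and N6-C3. The new ring holds five atoms: C8, N7, N6, C3 and C1. In the product, C8 is a stereocentre, C8-N7 has dropped from a double to a single bond, N7 and N6 are joined by a double bond, and C1 and C3 are joined by a double bond.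

Now the reasoning from the structures alone. The forecaster thought of partner A as a nucleophilic dipole. It reasoned that C8 was the electron-rich end and that the methyl group raised its energy further. The forecaster judged partner B an unactivated alkyne with only an alkyl substituent. It thought the distant fluorine would have little electronic influence on the triple bond. The forecaster reasoned that no strongly electron-poor partner was present and that alkynes were poorer reaction partners than activated alkenes. The barrier should reflect both points. It reasoned that the complex of the two partners had already absorbed the bulk of the entropy loss, and that the remaining tightening would still cost free energy.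

For the transition state, the forecaster expected C8-C1 to be the shorter forming bond because C8 was the nucleophilic end. N6-C3 should stay the longer of the two. The forecaster reasoned that the step would be strongly exergonic, since a pi bond and the dipole would give way to two sigma bonds. It concluded that the transition state would come early, with bond lengths distant from their final values.

Then the calculation. The path has a single stage. The transition state has a single imaginary frequency of 464i cm-1.

Now the height of the climb. Here the level is ωB97M-V/def2-TZVP//B3LYP-D3(BJ)/def2-SVP in the gas phase, energies are told in free energy (harmonic, 1 atm) and a barrier is measured from the complex of the two partners, save where something else is named. Level after level on the same structures (the saddle point and the minima on both sides, from B3LYP-D3(BJ)/def2-SVP), the barrier in free energy (harmonic, 1 atm) above the complex of the two partners in the gas phase reads 20.0 kcal/mol at B3LYP-D3(BJ)/def2-SVP, 22.6 kcal/mol at M06-2X/6-311+G(d,p), 19.6 kcal/mol at PBE0-D3(BJ)/def2-TZVP, 22.9 kcal/mol at ωB97X-D/6-311+G(d,p) and 22.1 kcal/mol at ωB97M-V/def2-TZVP. The blind forecast of 22.0 kcal/mol for the barrier in free energy (harmonic, 1 atm) above the complex of the two partners at ωB97M-V/def2-TZVP//B3LYP-D3(BJ)/def2-SVP in the gas phase proved 0.1 kcal/mol too low, which counts as a hit.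

Does a continuum medium move this barrier? The barrier, counted from the complex of the two partners, moves by 0.5 kcal/mol on the way from the gas phase into the SMD (solvation model based on density) continuum model of acetonitrile, at B3LYP-D3(BJ)/def2-SVP, in electronic energy: the two values count as about the same. Across the whole step the calculation has a -46.5 kcal/mol reaction energy between the minima at the two ends of the path, in free energy (harmonic, 1 atm) at ωB97M-V/def2-TZVP//B3LYP-D3(BJ)/def2-SVP in the gas phase.

Next the two forming bonds. The optimised structure has C8-C1 at 2.27 Å at the transition state. The forecast of 2.25 Å for C8-C1 proved 0.02 Å too short, which counts as a hit. The other forming bond shows N6-C3 at 2.31 Å. The forecast of 2.45 Å for N6-C3 proved 0.14 Å too long, which counts as a hit. On the product side the path ends with C8-C1 at 1.50 Å at the product end of the path and N6-C3 at 1.43 Å.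

How does the imaginary mode divide its stretching? Of the stretching of the two forming bonds in the imaginary mode, C8-C1 makes up 63%, and of the stretching of the two forming bonds in the imaginary mode, N6-C3 makes up 37%.

Next, bond orders: bond orders are Wiberg bond orders in the IAO basis and charges are IAO charges, at B3LYP-D3(BJ)/def2-SVP. The transition state has a C8-C1 bond order of 0.29 at the transition state and an N6-C3 bond order of 0.26. The remaining frame of the ring has a C8-N7 bond order of 1.30, a C1-C3 bond order of 2.57 and an N7-N6 bond order of 2.28. Counted as progress, C8-C1 has made 29% of its change in bond order, and N6-C3 has made 23% of its change in bond order. The two forming bonds have made 26% of their change in bond order on average. The blind forecast that the transition state would be early holds: the transition state is early.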